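I begin with the groups on and next to the reacting atoms in `N#C[C:7]1=[C:5](C#N)[C@H:6]2[CH2:10][CH2:9][C@@H:3]1[CH:8]=[C:4]2c1ccco1>>N#C[c:7]1[c:5](C#N)[cH:6][c:4](-c2ccco2)[cH:8][cH:3]1.[CH2:10]=[CH2:9]`. Two cyano groups sit on C7 and C5, and those two carbons share a double bond. The furyl group sits on C4, which shares a double bond with C8. C6 is bonded to C5 and C4. C3 is bonded to C7 and C8. C9 and C10 are plain methylene carbons joined to each other. The skeleton is bicyclic, and a two-carbon bridge spans a six-membered ring. C6-C10 breaks and C3-C9 breaks. Ethylene leaves, and a benzene ring carrying the three groups stays behind.

The step drawn here, read from left to right, is a retro-Diels-Alder loss of an alkene from a bicyclooctadiene to an arene.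

I commit to that reading. How high should the climb be? The forecaster pictured the two bridge bonds breaking in concert. The forecaster reasoned that the growing benzene ring should ease the saddle point. It thought the cyano groups and the furyl group would help the delocalization slightly. It expected the bare bridge carbons to keep the barrier from being very low. And where should the products lie? The forecaster argued that the new ethylene pi bond and the benzene ring would outweigh the two broken single bonds. It expected the opening of the bicyclic skeleton to add to this. The products should then lie below the reactant.

Now I fix the convention. The level is ωB97M-V/def2-TZVP//B3LYP-D3(BJ)/def2-SVP in the gas phase and the energies are given in electronic energy, unless something else is named; a barrier is counted from the reactant at its lowest located minimum.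

The step has a 37.0 kcal/mol barrier in electronic energy above the reactant at its lowest located minimum at ωB97M-V/def2-TZVP//B3LYP-D3(BJ)/def2-SVP in the gas phase. The blind forecast of 31.0 kcal/mol for the barrier in electronic energy above the reactant at its lowest located minimum at ωB97M-V/def2-TZVP//B3LYP-D3(BJ)/def2-SVP in the gas phase came out 6.0 kcal/mol too low.

Next I ask where the count starts. The minimum at the reactant end of the path is a starting point of its own. From it I count a 37.0 kcal/mol barrier in electronic energy above the minimum at the reactant end of the path at ωB97M-V/def2-TZVP//B3LYP-D3(BJ)/def2-SVP in the gas phase.

Now I turn to the level of theory. Keeping the structures of the saddle point and of the minima on both sides as B3LYP-D3(BJ)/def2-SVP gave them, the barrier in electronic energy above the reactant at its lowest located minimum in the gas phase is 31.0 kcal/mol at B3LYP-D3(BJ)/def2-SVP, 28.5 kcal/mol at B3LYP-D3(BJ)/def2-TZVP, 37.5 kcal/mol at ωB97X-D/def2-TZVP and 37.0 kcal/mol at ωB97M-V/def2-TZVP. Taking the first change alone, in electronic energy in the gas phase, the change from B3LYP-D3(BJ)/def2-SVP to B3LYP-D3(BJ)/def2-TZVP//B3LYP-D3(BJ)/def2-SVP lowers the barrier, counted from the reactant at its lowest located minimum, by 2.5 kcal/mol. Taking the second, in electronic energy in the gas phase, the change from B3LYP-D3(BJ)/def2-SVP to ωB97X-D/def2-TZVP//B3LYP-D3(BJ)/def2-SVP raises the barrier, counted from the reactant at its lowest located minimum, by 6.5 kcal/mol.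

Last comes where the step leads. The path ends with a reaction energy in electronic energy between the minima at the two ends of the path at ωB97M-V/def2-TZVP//B3LYP-D3(BJ)/def2-SVP in the gas phase that comes to 3.9 kcal/mol. The same two ends also carry a reaction energy in electronic energy between the minima at the two ends of the path at B3LYP-D3(BJ)/def2-SVP in the gas phase that comes to 0.2 kcal/mol. The separated products show a reaction energy in electronic energy between the separate, relaxed molecules of the two sides at ωB97M-V/def2-TZVP//B3LYP-D3(BJ)/def2-SVP in the gas phase that comes to 7.3 kcal/mol. The blind forecast of -20.0 kcal/mol for the reaction energy in electronic energy between the separate, relaxed molecules of the two sides at ωB97M-V/def2-TZVP//B3LYP-D3(BJ)/def2-SVP in the gas phase came out 27.3 kcal/mol too low.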